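A: In `C[S@@:9](=O)[O:1][CH2:4][C:7]#[C:8]c1c(F)c(F)c(F)c(F)c1F>>C[S@@:9](=O)(=[O:1])[C:8](c1c(F)c(F)c(F)c(F)c1F)=[C:7]=[CH2:4]`, C8-S9 forms and C4-O1 breaks.

B: Where do those atoms sit in the reactant?

A: S9 carries the methyl group and a doubly bonded oxygen, and it is tied through O1 to the methylene carbon C4. C4 is joined to C7, and C7 is triple-bonded to C8, which bears the pentafluorophenyl ring.

B: So S9 keeps O1 and takes hold of C8, while O1 lets go of C4?

A: Yes. O1-S9 rises to a double bond and C7-C4 gains double-bond character. C8-C7 is drawn triple on the left and double on the right. As drawn, from left to right, this step is a [2,3] rearrangement of a propargyl sulfinate to an allenyl sulfone.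

B: What shape do the reacting atoms take at the saddle point?

A: They form a ring of five atoms: O1, C4, C7, C8 and S9.

B: Then three things are open. How high is that saddle point? From where is its height counted? And what happens to the number at another level on the same geometries?

A: All three need an energy. Unless something else is named, an energy here is an electronic energy at ωB97M-V/def2-TZVP on geometries from B3LYP-D3(BJ)/def2-SVP in the gas phase, and a barrier is counted from the reactant at its lowest located minimum. For this saddle point the calculation finds a barrier in electronic energy above the reactant at its lowest located minimum at ωB97M-V/def2-TZVP//B3LYP-D3(BJ)/def2-SVP in the gas phase that comes to 28.0 kcal/mol.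

B: And from the minimum at the reactant end of the path?

A: That count brings a barrier in electronic energy above the minimum at the reactant end of the path at ωB97M-V/def2-TZVP//B3LYP-D3(BJ)/def2-SVP in the gas phase that comes to 27.2 kcal/mol.

B: Now the other levels, side by side.

A: The barrier in electronic energy above the reactant at its lowest located minimum in the gas phase, always with the saddle point and the minima on both sides as optimised at B3LYP-D3(BJ)/def2-SVP, comes to 35.6 kcal/mol at B3LYP-D3(BJ)/def2-SVP, 32.3 kcal/mol at B3LYP-D3(BJ)/6-31G(d), 36.8 kcal/mol at M06-2X/6-311+G(d,p), 24.1 kcal/mol at PBE0-D3(BJ)/def2-TZVP and 28.0 kcal/mol at ωB97M-V/def2-TZVP.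

B: Take each against the level of the geometries, starting with the first alternative.

A: Going from B3LYP-D3(BJ)/def2-SVP to B3LYP-D3(BJ)/6-31G(d)//B3LYP-D3(BJ)/def2-SVP, in electronic energy in the gas phase, lowers the barrier, counted from the reactant at its lowest located minimum, by 3.3 kcal/mol.

B: The next one?

A: Going from B3LYP-D3(BJ)/def2-SVP to M06-2X/6-311+G(d,p)//B3LYP-D3(BJ)/def2-SVP, in electronic energy in the gas phase, raises the barrier, counted from the reactant at its lowest located minimum, by 1.2 kcal/mol.

B: And the third?

A: Going from B3LYP-D3(BJ)/def2-SVP to PBE0-D3(BJ)/def2-TZVP//B3LYP-D3(BJ)/def2-SVP, in electronic energy in the gas phase, lowers the barrier, counted from the reactant at its lowest located minimum, by 11.5 kcal/mol.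

B: Where does the step lead?

A: The step ends with a -10.7 kcal/mol reaction energy in electronic energy between the minima at the two ends of the path at ωB97M-V/def2-TZVP//B3LYP-D3(BJ)/def2-SVP in the gas phase. It also shows a 2.1 kcal/mol reaction energy in electronic energy between the minima at the two ends of the path at B3LYP-D3(BJ)/def2-SVP in the gas phase.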